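Which bonds have to break in `CO[C:5]1=[C:6](C(F)(F)F)[CH2:1][S:7](=O)(=O)[CH2:2]1>>CO[C:5]([C:6](C(F)(F)F)=[CH2:1])=[CH2:2].O=[S:7]=O`, and what margin belongs on a further step of its class?

The step drawn here, read from left to right, is a cheletropic loss of sulfur dioxide from a 3-sulfolene to a diene.

The bonds that have to break are C1-S7 and C2-S7, the two links between sulfur and carbon, and no bond has to be made between atoms that are unbonded on the left. The left side holds one molecule, `CO[C:5]1=[C:6](C(F)(F)F)[CH2:1][S:7](=O)(=O)[CH2:2]1`, a five-membered ring of four carbons and one sulfur. S7 carries two doubly bonded oxygens and stands between two methylene carbons, C1 and C2. C1 is attached to C6, and C2 is attached to C5. C6-C5 is the double bond of the ring; C6 bears the trifluoromethyl group and C5 bears the methoxy group. The right side holds two molecules. One is the open-chain diene `[CH2:2]=[C:5](OC)[C:6](=[CH2:1])C(F)(F)F`, in which C1-C6 rises to a double bond, C5-C2 rises to a double bond and C6-C5 drops to a single bond. C1 and C2 are now the terminal carbons of the diene, each with two hydrogens. The other molecule is sulfur dioxide, `O=[S:7]=O`, built around S7.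

Each reaction energy is taken between the separate, relaxed molecules of the two sides; electronic energies in the gas phase are used throughout; only the level of the energy changes: the geometries are those of B3LYP-D3(BJ)/def2-SVP.

The reaction energy of this step is 11.2 kcal/mol at M06-2X/def2-TZVP, 12.8 kcal/mol at ωB97M-V/def2-TZVP; the shift is +1.6 kcal/mol.

Over 493 counted steps of this class, the median shift is +0.8 kcal/mol and eight of ten fall between +0.4 kcal/mol and +1.5 kcal/mol; this step, one of those counted, lies over that span.

With a further step of this class in hand, add 0.8 kcal/mol to the value at M06-2X/def2-TZVP, and the result estimates its reaction energy at ωB97M-V/def2-TZVP; the margin is 0.7 kcal/mol, that span's farthest reach from its median; the margin tells how well the one level can stand in for the other in this class, not how accurate either is.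

Worked on this step, 11.2 kcal/mol plus 0.8 kcal/mol makes 12.0 kcal/mol; the calculation at ωB97M-V/def2-TZVP has 12.8 kcal/mol; 0.8 kcal/mol apart, outside the margin.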